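In `CNC(=O)[C:6]([CH2:4][O:3][CH:9]=[CH2:5])=[CH2:1]` the one substituent on the six reacting atoms is an amide group, attached through its carbonyl carbon to C6; the nitrogen of this amide carries one methyl group and one hydrogen. C6 also carries two further carbons: C1, a terminal methylene joined to C6 by a double bond, and C4, a methylene joined to C6 by a single bond. C4 is bonded to the oxygen O3, and O3 is bonded to C9, a carbon that bears one hydrogen. C9 is joined by a double bond to C5, a second terminal methylene. Read along the chain, the reacting atoms run C1, C6, C4, O3, C9, C5, with a double bond at each end. Apart from C6, each carbon in this chain carries hydrogen alone.

In this step a new bond C5-C1 forms between the two terminal methylenes, and O3-C4 breaks. C9-O3 rises to a double bond and C5-C9 drops to a single bond, while C4-C6 rises to a double bond and C6-C1 drops to a single bond. At the transition state the reacting atoms form a ring of six atoms, in a boat shape.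

The product, `[CH2:4]=[C:6]([CH2:1][CH2:5][CH:9]=[O:3])C(=O)NC`, is an open chain with no ring as drawn. C9 is now the carbon of an aldehyde group, with O3 as its oxygen and its one hydrogen retained. C5 and C1 are two adjacent methylene groups that link this aldehyde carbon to C6. The amide group stays on C6, with its methyl group still on nitrogen, and C4 is now a terminal methylene on C6.

For this reaction's class there is a card, counted over 54 reactions that we computed ourselves; as drawn, each is a Claisen-type [3,3]-sigmatropic rearrangement of an allyl vinyl or allyl aryl ether, sulfide or amine, and each has a path that joins its two ends; all of them are computed here along the path that passes through a boat-shaped saddle point, and start from a 5-substituted allyl vinyl ether. Energies are electronic energies at ωB97M-V/def2-TZVP//B3LYP-D3(BJ)/def2-SVP in the gas phase; a barrier counts from the minimum at the reactant end of the path. The card's median barrier is 35.9 kcal/mol, and eight of ten of its barriers lie between 33.5 kcal/mol and 37.6 kcal/mol. As an estimate for a member left out, the median of the others has a mean absolute error of 1.3 kcal/mol; for 83% of the members it lies within two kcal/mol. Left out in its turn, this reaction is given 35.9 kcal/mol. The calculation gives a barrier of 35.6 kcal/mol. That lies inside the span of the card's middle eight tenths. At 0.3 kcal/mol too high, the estimate's miss is smaller than the card's mean error of 1.3 kcal/mol. At the saddle point, C5-C1: between 2.31 Å and 2.43 Å in eight of ten of the card's reactions, 2.38 Å by the card's estimate, 2.41 Å in the calculation; O3-C4: between 1.87 Å and 1.97 Å in eight of ten of the card's reactions, 1.94 Å by the card's estimate, 1.97 Å in the calculation. As judged by how far its bonds have changed, the saddle point is central.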